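Imagine you are the forecaster, and these structures are all you have: `c1c(-c2cc(O)c(cc2)O)c(c2c(c([c:9]([cH:10][c:6]2o1)[O:7][C:5](C)(C)[CH:3]=[CH2:8])OC)O)=O>>c1cc(-c2c(=O)c3C(=C([C:9]([C@@H:10]([CH2:8][CH:3]=[C:5](C)C)[c:6]3oc2)=[O:7])OC)O)cc(O)c1O`. What comes to mind at first sight? The step is a Claisen shift of an allyl aryl ether.

Read the drawing with me. In the reactant, O7 joins C9 to C5, C5 carries two methyl groups, and C3 is double-bonded to C8. In the product, C8-C10 has formed and C5-O7 has broken. C3 is now double-bonded to C5, and O7 is a carbonyl oxygen on C9. C10 carries one hydrogen on both sides of the arrow.

So what did the forecaster make of the barrier? The forecaster reasoned that the step would pay for a lost benzene ring. It reasoned that this cost would keep the barrier up. To the forecaster, the two methyl groups on C5 were the main perturbation. The forecaster reasoned that they would weaken C5-O7 and stabilise a partial positive charge at C5. The hydroxy and methoxy groups should help the aryloxy fragment carry the matching negative charge at O7. The forecaster judged that these effects would lower the barrier. One methyl group and the neighbouring methoxy group should give a little of that back. The forecaster judged that attack at C10 would be accessible.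

And the look of the transition state? The forecaster pictured it as dissociative, with bond breaking ahead of bond making. It reasoned that a tertiary C5 would push the structure further in that direction. It expected a strongly stretched C5-O7 and a C8-C10 distance that should stay long.

Now let us turn to the calculation. A neural network potential named OrbMol v2 supplied the geometries and energies. From here on, counting starts at the starting minimum, in gas-phase electronic energy.

How high is the climb? The computation gives a 30.2 kcal/mol barrier. The blind guess of 31.0 kcal/mol for the barrier lies 0.8 kcal/mol over the calculated value. Next comes a 2.9 kcal/mol reaction energy from the first minimum to the last. The path was traced from a single initial conformer.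

What do the bonds look like at the transition state? GFN2-xTB yielded the Wiberg bond orders. Around the ring carbons you find C9-C10 with a bond order of 1.18 at the saddle and C10-C6 with a bond order of 1.26. Look at the oxygen: the same structure has O7-C9 with a bond order of 1.46. On the allyl side, it shows C3-C5 with a bond order of 1.38 and C8-C3 with a bond order of 1.52. And the two bonds that form and break? There you read C8-C10 with a bond order of 0.30 and C5-O7 with a bond order of 0.25.

Now for the distances, and take the new bond as the opening case. The product has C8-C10 measuring 1.57 Å at the product end of the path, and the saddle point has C8-C10 at 2.23 Å at the saddle point. The forecast of 2.45 Å for C8-C10 is 0.22 Å longer than the calculated value.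

What about the bond that breaks? The reactant has a C5-O7 distance of 1.46 Å at the reactant end, and the optimised saddle point shows C5-O7 at 2.15 Å in the transition structure. The forecast of 2.30 Å for C5-O7 is 0.15 Å longer than the calculated value. The potential approximates ωB97M-V in def2-TZVPD. To match DFT on like steps, the energy of the saddle point was lowered by three tenths of a kcal/mol.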